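Question: for the addition of `C=C[CH:7]=[O:2]` through its carbonyl group to `[CH2:8]=[CH:3][C:4](=[CH2:5])C1CC1`, giving `C=C[C@@H]1CC=C(C2CC2)CO1`, how high is the barrier, how long are the two forming bonds at the transition state, and where on the path does the saddle point lie?

The forecaster thought at once of a cycloaddition closing a ring that contains oxygen. It reasoned that the four-carbon chain of one molecule would play the diene, and that the carbonyl group of the other would play the dienophile. The forecaster pictured both new bonds being made in a single event. It reasoned that the cyclopropyl group would act as a mild donor toward the chain, and that the vinyl group next to the carbonyl would make that carbonyl a better acceptor. The forecaster argued that the donor should build up electron density at the chain end next to it, the end that meets the oxygen. It reasoned that the carbon-oxygen contact would be the shorter of the two at the saddle point, and that the carbon-carbon contact would be the longer and less developed one. The forecaster judged that a carbonyl dienophile without a catalyst would react sluggishly, and that the exo arrangement would bring no extra help. From this it inferred its value for the barrier, and it expected a saddle point roughly midway along the path.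

Now the structures as drawn. To fix the names, partner A is `[CH2:8]=[CH:3][C:4](=[CH2:5])C1CC1`, which bears C3, C4, C5 and C8, and partner B is `C=C[CH:7]=[O:2]`, which bears O2 and C7. C4 carries the cyclopropyl ring, C3 joins C4 to the methylene end C8, and C5 is the other methylene end. C7 carries the vinyl group and the oxygen O2. On going to the product, C8-C7 forms and C5-O2 forms. C3-C4 rises to a double bond. C8-C3 drops to a single bond, C4-C5 drops to a single bond, and C7-O2 drops to a single bond. The reacting atoms form a ring of six atoms at the transition state, which is of the exo kind.

The geometry of the saddle point comes next, starting with the carbon-carbon contact. The optimised structure has a C8-C7 distance of 2.12 Å at the transition state. The forecast of 2.20 Å for C8-C7 is 0.08 Å longer than the calculated value and counts as a hit. For orientation, the finished bond corresponds to a C8-C7 distance of 1.53 Å at the product end of the path. The contact to oxygen appears as a C5-O2 distance of 1.96 Å at the transition state. On this second distance, the forecast of 2.05 Å for C5-O2 is 0.09 Å longer than the calculated value and counts as a hit. Once the ring is closed, the calculation finds a C5-O2 distance of 1.41 Å at the product end of the path.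

How far have the bonds come by then? A word on the measures used: the bond orders are of Wiberg's kind, in the IAO basis and the charges are IAO charges, at B3LYP-D3(BJ)/def2-SVP. In the computed saddle point C8-C7 stands at 43% of its change in bond order at the transition state, and C5-O2 stands at 42% of its change in bond order. Within the old pi system the structure shows C3-C4 with a bond order of 1.39, C8-C3 with a bond order of 1.44 and C4-C5 with a bond order of 1.40. The carbonyl bond is found as C7-O2 with a bond order of 1.40. Regarding the course of events, the path runs in one stage, and along the path C8-C7 and C5-O2 change together. As to the place of the saddle point on the path, the blind forecast that the transition state would be central holds: the saddle point is central.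

Charge also moves between the two molecules: partner A has given up 0.22 e of charge at the transition state, and partner B has taken up 0.22 e of charge at the transition state.

What remains is the energy. The convention is this: what follows is enthalpy at ωB97M-V/def2-TZVP on geometries from B3LYP-D3(BJ)/def2-SVP in the gas phase wherever nothing else is named, with each barrier counted from the separated molecules. Ring closure comes with a -21.2 kcal/mol reaction energy in enthalpy between the separate, relaxed molecules of the two sides at ωB97M-V/def2-TZVP//B3LYP-D3(BJ)/def2-SVP in the gas phase. Reaching the saddle point costs a 29.6 kcal/mol barrier in enthalpy above the separated molecules at ωB97M-V/def2-TZVP//B3LYP-D3(BJ)/def2-SVP in the gas phase. The blind forecast of 26.0 kcal/mol for the barrier in enthalpy above the separated molecules at ωB97M-V/def2-TZVP//B3LYP-D3(BJ)/def2-SVP in the gas phase lies 3.6 kcal/mol under the calculated value.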